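Look at the reaction on the board today: `C=CC[N:8]=[N+:6]=[N-:9].FC(F)(F)[C:1]#[C:5]C(F)(F)F>>C=CC[n:8]1[n:6][n:9][c:5](C(F)(F)F)[c:1]1C(F)(F)F`. Which bonds have to be made, and which broken? Two bonds form, N8-C1 and N9-C5, and the drawing shows none that breaks outright. In the azide chain, N6 stands between N8 and N9 and carries the formal plus charge, N9 carries the formal minus charge, and N8 bears the allyl group. C1 and C5 are the two alkyne carbons, and each bears a trifluoromethyl group. What do you get once the two ends of the azide are bonded to those carbons? You get a ring of five atoms: N8, N6, N9, C5 and C1. The step drawn here, read from left to right, is a 1,3-dipolar cycloaddition of an azide to an alkyne.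

Where do you look for the barrier? You look at the saddle point between the two sides. That saddle point and the minima on both sides were optimised at B3LYP-D3(BJ)/def2-SVP. The other two levels you meet today, M06-2X/def2-TZVP and PBE0-D3(BJ)/def2-SVP, are single points on those geometries. So you have three questions. How high is the barrier at each level? What reaction energy does each level give? And how far does each barrier lie from the one at the geometry's own level?

One convention comes before any number: what follows is electronic energy at B3LYP-D3(BJ)/def2-SVP in the gas phase, with each barrier counted from the separated molecules, wherever nothing else is named. In the calculation, the step has a barrier that comes to 5.7 kcal/mol above the separated molecules, in electronic energy at B3LYP-D3(BJ)/def2-SVP in the gas phase. On the same structures, the next level gives the step a barrier that comes to 13.1 kcal/mol above the separated molecules, in electronic energy at M06-2X/def2-TZVP//B3LYP-D3(BJ)/def2-SVP in the gas phase. And the third level? There you read a barrier that comes to 5.4 kcal/mol above the separated molecules, in electronic energy at PBE0-D3(BJ)/def2-SVP//B3LYP-D3(BJ)/def2-SVP in the gas phase.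

Now turn to the two ends of the path. The calculation assigns the drawn reaction a reaction energy of -82.3 kcal/mol between the separate, relaxed molecules of the two sides, in electronic energy at B3LYP-D3(BJ)/def2-SVP in the gas phase. The next level assigns it a reaction energy of -78.9 kcal/mol between the separate, relaxed molecules of the two sides, in electronic energy at M06-2X/def2-TZVP//B3LYP-D3(BJ)/def2-SVP in the gas phase. The third level brings a reaction energy of -91.3 kcal/mol between the separate, relaxed molecules of the two sides, in electronic energy at PBE0-D3(BJ)/def2-SVP//B3LYP-D3(BJ)/def2-SVP in the gas phase.

That leaves the distance between the barriers, taken in the same order of levels. Set against B3LYP-D3(BJ)/def2-SVP, M06-2X/def2-TZVP//B3LYP-D3(BJ)/def2-SVP raises the barrier, counted from the separated molecules, by 7.4 kcal/mol; both barriers are in electronic energy in the gas phase. And for the third level? Set against B3LYP-D3(BJ)/def2-SVP, PBE0-D3(BJ)/def2-SVP//B3LYP-D3(BJ)/def2-SVP moves the barrier, counted from the separated molecules, by 0.3 kcal/mol: the two values count as about the same; both barriers are in electronic energy in the gas phase.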